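As drawn, `[OH:6][CH:5]1C[NH:3]1` is a three-membered ring made of a methylene carbon, the nitrogen N3 and the carbon C5. N3 carries one hydrogen. C5 carries one hydrogen and the hydroxyl group, whose oxygen is O6 and whose hydrogen is H6. Nitrogen and oxygen are thus attached to the same ring carbon. The partner is `[N:8]#[N:9]`, with N8 and N9 joined by a triple bond. In the product `[H]/[N:9]=[N:8]\[NH:3]C[CH:5]=[O:6]` the ring is gone. N3 remains attached to the methylene carbon, and the new bond N3-N8 forms. The ring bond N3-C5 breaks. The hydroxyl bond O6-H6 breaks, and the bond N9-H6 forms. C5-O6 rises to a double bond, which leaves an aldehyde at the end of the chain, and N8-N9 drops to a double bond. The whole change reads `C1[NH:3][CH:5]1[OH:6].[N:8]#[N:9]>>C([NH:3]/[N:8]=[N:9]\[H])[CH:5]=[O:6]`, and the reacting atoms form a ring of six atoms at the transition state.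

What would one expect from these structures alone? The forecaster reasoned that a carbon bearing both nitrogen and oxygen should be inclined to release the nitrogen and collapse to a carbonyl group. It reasoned that the partner with its triple bond should resist attack by a neutral amine nitrogen, so that the barrier should be very large. The forecaster expected N3-C5 to change before O6-H6, because this fragment could begin to open on its own. It thought that only then would N3 reach N8 effectively, with the arrival of H6 on N9 expected as the closing event. The transition state should therefore lie late, and the path should run in two stages through a single saddle point.

Some conventions are needed for the computed path: energies are given in electronic energy at B3LYP-D3(BJ)/def2-SVP in the gas phase, unless something else is named, and a barrier is counted from the complex of the two partners; in addition, bond orders are Wiberg bond orders in the IAO basis and charges are IAO charges.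

At the reactant end of the path the things to look at are the ring bond, the hydroxyl bond and the two contacts to the partner: 1% into the stretch of the path in which the bonds change, the electronic energy at B3LYP-D3(BJ)/def2-SVP in the gas phase stands at 23.8 kcal/mol above the complex of the two partners; N9-H6 is 2.00 Å long (bond order 0.04), N3-N8 is 2.44 Å long (0.03), O6-H6 is 0.96 Å long (0.82), N3-C5 is 1.69 Å long (0.84).

Where along this stretch does the saddle point stand? In the calculation, the transition state comes at 50% of the stretch of the path in which the bonds change. The top of the path corresponds to a barrier in electronic energy above the complex of the two partners at B3LYP-D3(BJ)/def2-SVP in the gas phase that comes to 72.2 kcal/mol. A single-point refinement on the same geometry yields a barrier in electronic energy above the complex of the two partners at ωB97M-V/def2-TZVP//B3LYP-D3(BJ)/def2-SVP in the gas phase that comes to 87.8 kcal/mol. On the height of the barrier, the blind forecast of 75.0 kcal/mol for the barrier in electronic energy above the complex of the two partners at B3LYP-D3(BJ)/def2-SVP in the gas phase was 2.8 kcal/mol too high. The blind forecast that the transition state would be late holds: judged by how far the bond changes have come, the transition state is late.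

Beyond the saddle point the same four distances are worth inspecting again, with attention to the link between N3 and the partner: 75% into the stretch of the path in which the bonds change, the electronic energy at B3LYP-D3(BJ)/def2-SVP in the gas phase stands at 65.3 kcal/mol above the complex of the two partners; N9-H6 is 1.05 Å long (bond order 0.80), N3-N8 is 1.75 Å long (0.81), O6-H6 is 1.68 Å long (0.08), N3-C5 is 2.27 Å long (0.05). Judged by these lengths, the forecast that the arrival of H6 on N9 would be the closing event does not hold: H6 is already in place while N3-N8 is still long.

Two questions about the course of the bond changes remain. Regarding the sequence of the ring bond and the hydroxyl bond, the blind forecast that N3-C5 would change before O6-H6 along the path stays open: the calculation does not settle it. As to the shape of the path as a whole, the forecast that the path would run in two stages does not hold: along the path the bonds change in one stage.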